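In the reaction `N#CC[N:5]=[N+:1]=[N-:6].CN(C)C(=O)[C:9]#[CH:8]>>CN(C)C(=O)[c:9]1[n:6][n:1][n:5](CC#N)[cH:8]1`, the bonds that have to be made are N5-C8 and N6-C9, and no bond is broken outright. The step drawn here, read from left to right, is a 1,3-dipolar cycloaddition of an azide to an alkyne.

The azide `N#CC[N:5]=[N+:1]=[N-:6]` is a chain of three nitrogen atoms. N5 carries a methylene carbon, N1 stands in the middle with a formal positive charge, and N6 stands at the end of the chain with a formal negative charge and bears no other atom. N1-N6 is drawn as a double bond. The methylene carbon on N5 is bonded to a cyano group, and the cyano group keeps all its bonds in the step as drawn.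

The alkyne `[CH:8]#[C:9]C(=O)N(C)C` has its triple bond between C8 and C9. C8 is the terminal carbon and bears a hydrogen. C9 bears the carbonyl carbon of a dimethylamide group, and that group also keeps all its bonds.

Each molecule brings two reacting atoms: N5 and N6 from the azide, C8 and C9 from the alkyne. As drawn, N5 is paired with the hydrogen-bearing carbon C8, and N6 with the amide-bearing carbon C9. The opposite pairing of these four atoms is not the step drawn here.

The product `CN(C)C(=O)[c:9]1[cH:8][n:5](CC#N)[n:1][n:6]1` holds a new five-membered triazole ring and carries no formal charge. C8-C9, drawn triple in the alkyne, and N1-N5 and N1-N6, drawn double in the azide, are now ring bonds. In the ring, N5 bears the cyanomethyl group, C9 the dimethylamide group and C8 its hydrogen, while N1 and N6 bear no substituent.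

Gas phase, electronic energies, barriers from the separated molecules; the geometries come from B3LYP-D3(BJ)/def2-SVP. At B3LYP/def2-SVP this step's barrier is 17.6 kcal/mol, at B3LYP-D3(BJ)/def2-SVP 11.1 kcal/mol: a move by -6.5 kcal/mol. In its class, 131 steps computed alike, the same change comes to -6.6 kcal/mol in the median and to between -8.0 kcal/mol and -5.2 kcal/mol in eight of ten: this step lies inside that span. For a next step of this class computed alike: add the class's median to the barrier at B3LYP/def2-SVP and allow for 1.4 kcal/mol: in eight of ten or more of these steps the sum lay that near the barrier at B3LYP-D3(BJ)/def2-SVP. This step's own sum, 11.0 kcal/mol, misses its barrier at B3LYP-D3(BJ)/def2-SVP by 0.1 kcal/mol: within the allowance; without the median added the miss is 6.5 kcal/mol; this step is one of the 131 steps counted.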